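In `C[CH:5]=[N+:7]=[N-:1].C[C:9]#[C:6]C=O>>C[C@@H:5]1[N:7]=[N:1][C:6](C=O)=[C:9]1C` two bonds have to be made, C5-C9 and N1-C6, and none has to be broken outright.

The step drawn here, read from left to right, is a 1,3-dipolar cycloaddition of a diazo compound to an alkyne.

Two molecules stand on the left. The diazo compound is diazoethane, with C5 as its carbon end, N7 as the central nitrogen with a formal positive charge, and N1 as the terminal nitrogen with a formal negative charge. The alkyne has the triple bond C9-C6 between its two alkyne carbons. One molecule stands on the right: a five-membered ring made up of C5, N7, N1, C6 and C9, with no formal charges. C5-N7 drops to a single bond. C9-C6 drops to a double bond. A methyl group and a hydrogen stand on C5, a methyl group on C9, and an aldehyde group on C6. In the ring, C5 is a stereocentre, drawn as one enantiomer.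

Throughout this class two molecules become one; both reaction energies are taken between the separate, relaxed molecules of the two sides, the reactant side's energy being taken off the product side's; everything here is at B3LYP-D3(BJ)/def2-SVP in the gas phase, the geometries and harmonic frequencies too. For this step the calculation gives a reaction energy of -58.7 kcal/mol in electronic energy and of -53.6 kcal/mol with zero-point energy: its correction is +5.1 kcal/mol. Joining two molecules into one turns part of their free motion into vibrations; each vibration holds zero-point energy even at absolute zero, and the product side carries more of that energy. For the 22,029 computed steps of whatever class in which two molecules become one, the largest with 28 non-hydrogen atoms, the corrections have their median at +4.5 kcal/mol; +3.4 kcal/mol to +5.6 kcal/mol holds four in five; where no class is known, add 4.5 kcal/mol to the electronic reaction energy and keep a margin of 1.1 kcal/mol. That margin comes from the classes counted, most of them cycloadditions, and holds less often outside them. For the 479 steps counted in this class alone the correction has a median of +4.5 kcal/mol and spans +3.7 kcal/mol to +5.4 kcal/mol in four cases of five; the step told here stands inside that range. For a further step of the class: add 4.5 kcal/mol to its electronic reaction energy to obtain the one with zero-point energy; margin 0.9 kcal/mol, that range's farthest reach from its median; the margins told here describe the correction's spread, not the reaction energy's accuracy. For this step the count of molecules alone leads to -54.2 kcal/mol, the calculation to -53.6 kcal/mol: a gap of 0.6 kcal/mol, inside the count's margin of 1.1 kcal/mol. The class's rule yields -58.7 kcal/mol plus 4.5 kcal/mol, that is -54.2 kcal/mol, and leaves 0.6 kcal/mol to the computed -53.6 kcal/mol: inside the class's margin of 0.9 kcal/mol; here the two rules come equally near.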